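In the reaction as drawn, `N#CC[C:9](CC#N)=[S+:6][O-:4].C[C:3]#[CH:2]>>C[C:3]1=[CH:2][O:4][S:6][C:9]1(CC#N)CC#N`, C9 carries two cyanomethyl groups, each joined through its methylene carbon, and a double bond to S6, and S6 holds O4 by a single bond. The step drawn here, read from left to right, is a 1,3-dipolar cycloaddition of a sulfine (a thiocarbonyl oxide) to an alkyne. The sulfine `N#CC[C:9](CC#N)=[S+:6][O-:4]` has a formal positive charge on S6 and a formal negative charge on O4. The alkyne `[CH:2]#[C:3]C` is unsymmetrical: C3 carries a methyl group and C2 a hydrogen, with the triple bond C3-C2 between them. Two bonds form: C9-C3 joins the sulfine carbon to the alkyne carbon with the methyl group, and O4-C2 joins the sulfine oxygen to the alkyne carbon with the hydrogen. The bond C9-S6 drops to a single bond, and C3-C2 is a double bond in the product `C[C:3]1=[CH:2][O:4][S:6][C:9]1(CC#N)CC#N`, which carries no formal charges. That product has a five-membered ring of C3, C2, O4, S6 and C9. The four neighbours of C9 in it are S6, C3 and the two methylene carbons. Barriers are heights above the separated molecules; nothing was optimised in a solvent model: the gas-phase geometries are kept, and the energy in such a model is computed on them as they are; barriers are told in electronic energy, at B3LYP-D3(BJ)/def2-SVP. For this step a barrier of 14.7 kcal/mol in the gas phase stands beside one of 18.7 kcal/mol in a conductor-like polarizable continuum model of acetonitrile; the shift with the change of medium is +4.0 kcal/mol. Looking at all 695 counted steps of this class, eight of ten shifts lie from +1.5 kcal/mol to +4.2 kcal/mol, around a median of +3.1 kcal/mol; this step is one of the counted; it lies within that span. When a further step of the class is taken up, to get the barrier in the conductor-like model of acetonitrile, add 3.1 kcal/mol to the one in the gas phase, the margin being 1.6 kcal/mol, the farthest that the span runs from its median; the margin is on the shift alone, not on how true the continuum model is; at 1.6 kcal/mol the margin is over half of the median's 3.1 kcal/mol: the rule says which way the barrier shifts rather than how far. On the present step 14.7 kcal/mol plus 3.1 kcal/mol comes out at 17.8 kcal/mol, and the calculation in the conductor-like model of acetonitrile has 18.7 kcal/mol; the two lie 0.9 kcal/mol apart, inside the margin; had nothing been added, 4.0 kcal/mol would lie between the two. The def2-SVP basis is too small for the bonds of oxidised sulfur. With the geometries unchanged, a better level, ωB97M-V/def2-TZVP, gives this step a gas-phase barrier of 25.2 kcal/mol.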